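Let us start with what is on the board: `C[C:8]#[N+:1][C-:2](c1cccc(F)c1)[CH:9]=[C:6](C)[CH3:4]>>C/[CH:8]=[N:1]/[C:2](c1cccc(F)c1)=[CH:9]\[C:6](C)=[CH2:4]`. On the left, C8 carries a methyl group and is joined to N1, which bears the formal positive charge. C2, on the other side of N1, bears the formal negative charge and carries a fluorophenyl ring and C9. C9 is doubly bonded to C6, and C6 carries two methyl groups, one of which is C4, the carbon holding H4.

Now we walk along the chain from the hydrogen's origin to its destination: C4, C6, C9, C2, N1, C8. That is six atoms. As drawn, from left to right, this step is a [1,6] shift of hydrogen from a methyl group, cis to the dipole on the far carbon of the vinyl group, to the nitrile carbon of a C-vinyl nitrile ylide, giving a 2-azatriene. As drawn, one bond forms and one breaks: H4-C8 forms and H4-C4 breaks. Around them the drawing rearranges too: C4-C6 rises to a double bond, C9-C2 rises to a double bond, C6-C9 drops to a single bond, and N1-C8 drops from a triple to a double bond. On the right, C4 has become a methylene end, and C8 holds the former H4 along with its methyl group.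

So we have some questions for the board. How high is the barrier to carrying H4 across to C8? Which figure do we mean when we say "the barrier"? How does that figure move as we go from one kind of energy to the next? And what happens to it when the geometries stay and the energy is evaluated at other levels?

We need a convention to begin. Unless something else is named, barriers are counted from the reactant at its lowest located minimum and given in electronic energy, in the gas phase, at ωB97M-V/def2-TZVP//B3LYP-D3(BJ)/def2-SVP. For this step, the calculation gives a barrier of 14.3 kcal/mol in electronic energy above the reactant at its lowest located minimum at ωB97M-V/def2-TZVP//B3LYP-D3(BJ)/def2-SVP in the gas phase.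

Let us go through the kinds of energy in turn. With zero-point energy included, we write down a barrier of 11.7 kcal/mol in electronic energy with zero-point energy above the reactant at its lowest located minimum at ωB97M-V/def2-TZVP//B3LYP-D3(BJ)/def2-SVP in the gas phase. Enthalpy comes next, and here we have a barrier of 11.0 kcal/mol in enthalpy above the reactant at its lowest located minimum at ωB97M-V/def2-TZVP//B3LYP-D3(BJ)/def2-SVP in the gas phase. For free energy, the harmonic treatment gives a barrier of 12.8 kcal/mol in free energy (harmonic, 1 atm) above the reactant at its lowest located minimum at ωB97M-V/def2-TZVP//B3LYP-D3(BJ)/def2-SVP in the gas phase. Treating the low modes differently, we arrive at a barrier of 12.4 kcal/mol in free energy (low modes after Grimme, 1 atm) above the reactant at its lowest located minimum at ωB97M-V/def2-TZVP//B3LYP-D3(BJ)/def2-SVP in the gas phase.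

One more choice remains. The standard state of a free energy for dissolved species names the fixed concentration at which every species is counted, in place of a fixed pressure. On that footing, the harmonic treatment has a barrier of 12.8 kcal/mol in free energy (harmonic, 1 M) above the reactant at its lowest located minimum at ωB97M-V/def2-TZVP//B3LYP-D3(BJ)/def2-SVP in the gas phase. The treatment of the low modes has a barrier of 12.4 kcal/mol in free energy (low modes after Grimme, 1 M) above the reactant at its lowest located minimum at ωB97M-V/def2-TZVP//B3LYP-D3(BJ)/def2-SVP in the gas phase.

Now we hold the structures still and turn to the levels. On the geometries optimised at B3LYP-D3(BJ)/def2-SVP, the saddle point's and those of the minima on both sides, the barrier in electronic energy above the reactant at its lowest located minimum in the gas phase comes to 11.1 kcal/mol at B3LYP-D3(BJ)/def2-SVP, 11.9 kcal/mol at B3LYP/6-31G(d), 14.5 kcal/mol at M06-2X/6-311+G(d,p), 15.2 kcal/mol at M06-2X/def2-TZVP and 14.3 kcal/mol at ωB97M-V/def2-TZVP. We can set each of these against the level that produced the geometries. To begin, in electronic energy in the gas phase, the change from B3LYP-D3(BJ)/def2-SVP to B3LYP/6-31G(d)//B3LYP-D3(BJ)/def2-SVP moves the barrier, counted from the reactant at its lowest located minimum, by 0.8 kcal/mol: the two values count as about the same. Next on the board, in electronic energy in the gas phase, the change from B3LYP-D3(BJ)/def2-SVP to M06-2X/6-311+G(d,p)//B3LYP-D3(BJ)/def2-SVP raises the barrier, counted from the reactant at its lowest located minimum, by 3.4 kcal/mol. Finally, in electronic energy in the gas phase, the change from B3LYP-D3(BJ)/def2-SVP to M06-2X/def2-TZVP//B3LYP-D3(BJ)/def2-SVP raises the barrier, counted from the reactant at its lowest located minimum, by 4.1 kcal/mol.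

Where does the step lead? The step shows a reaction energy that comes to -15.8 kcal/mol in electronic energy between the minima at the two ends of the path at B3LYP-D3(BJ)/def2-SVP in the gas phase. It also has a reaction energy that comes to -21.7 kcal/mol in electronic energy between the minima at the two ends of the path at ωB97M-V/def2-TZVP//B3LYP-D3(BJ)/def2-SVP in the gas phase.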